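`C1CC1/[CH:1]=[S+:4]/[O-:2].CC(=O)[C:3]#[CH:5]`

A cyclopropyl group and one hydrogen sit on C1, the carbon end of the carbon-sulfur double bond in `C1CC1/[CH:1]=[S+:4]/[O-:2]`. Across that double bond, the cyclopropyl group stands trans to O2, the oxygen bonded to S4. As drawn, S4 carries a formal positive charge and O2 a formal negative charge. The second molecule, `CC(=O)[C:3]#[CH:5]`, has a terminal triple bond between C3 and C5. C3 bears an acetyl group, attached through its carbonyl carbon, and C5 bears a hydrogen. The carbonyl group therefore stands directly next to one of the two reacting alkyne carbons, and its methyl group lies one carbon further out. The chain of C1, S4 and O2 supplies three atoms of the new ring, and C3 and C5 supply the other two. In the reaction, C1-C5 forms between the cyclopropyl-bearing carbon and the hydrogen-bearing end of the triple bond, and O2-C3 forms between the oxygen and the acetyl-bearing carbon. In the same step C1-S4 drops to a single bond, and C5-C3 goes from a triple to a double bond. Two bonds form, and none breaks. The drawn product, `CC(=O)[C:3]1=[CH:5][C@@H:1](C2CC2)[S:4][O:2]1`, carries no formal charges. Its ring has five atoms, which read in sequence O2, S4, C1, C5, C3 and close back to O2. The acetyl group remains on C3, which is now a ring carbon bonded to O2. C5 keeps its hydrogen and is the other alkene carbon of the ring. The cyclopropyl group and the hydrogen remain on C1, which now lies between S4 and C5 and is a stereocentre, drawn in one configuration. The three-membered ring of the cyclopropyl group is intact in the product, as a substituent on the new ring. 44 reactions that we have computed ourselves make up a card of this reaction's class: each, as drawn, a 1,3-dipolar cycloaddition of a sulfine (a thiocarbonyl oxide) to an alkyne, each with a path that joins its two ends; all of them are computed here along the path that bonds the substituted carbon of the alkyne to the oxygen end of the dipole, and vary in the group trans to the oxygen on the thiocarbonyl S-oxide's hydrogen-bearing carbon and in the group on the triple bond. Energies are electronic energies at ωB97M-V/def2-TZVP//B3LYP-D3(BJ)/def2-SVP in the gas phase; a barrier counts from the separated molecules. From 15.9 kcal/mol to 20.4 kcal/mol run the middle eight tenths of the card's barriers; the median of all is 17.9 kcal/mol. How far such an estimate carries, the members show: left out in turn and given the median of the others, they are missed by 1.3 kcal/mol on the mean; for 75% of them the estimate lies within two kcal/mol. Left out in its turn, this reaction is given 18.0 kcal/mol. Calculated, the barrier is 17.5 kcal/mol. This barrier lies inside the span in which eight of ten of the card's barriers lie. The estimate is 0.5 kcal/mol too high; this miss is smaller than the card's mean error, 1.3 kcal/mol. At the saddle point, C1-C5 measures 2.06 Å to 2.24 Å in eight of ten of the card's reactions, 2.10 Å by the card's estimate and 2.09 Å in the calculation; O2-C3 measures 2.13 Å to 2.42 Å in eight of ten of the card's reactions, 2.36 Å by the card's estimate and 2.31 Å in the calculation. By how far its bonds have changed, this is an early transition state.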